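A: On seeing the structures, the forecaster thought of a hydrogen hopping between two ring neighbours. In `N#CC[C@H:9]1C[NH:6]1` the atom H9 sits on the ring carbon C9, and N6 is the ring nitrogen bonded directly to C9.

B: And the product?

A: `N#CC[C-:9]1C[NH2+:6]1`. C9-H9 breaks and N6-H9 forms. As drawn, C9 ends with a formal negative charge and N6 with a formal positive one. The three reacting atoms form a ring of three at the transition state.

B: What did the forecaster make of the cyano group?

A: The cyano group is separated from C9 by one methylene. The forecaster reasoned that it could not delocalize the developing negative charge on C9. It reasoned that only a weak inductive pull would remain.

B: What else would add to the cost?

A: The forecaster judged that the bond from C9 to H9 should be strong and unactivated. It reasoned that separated charges would be poorly stabilized without a surrounding medium, so the product should lie high above the reactant. The forecaster pictured a bridging hydrogen with acute angles, and it expected poor overlap at both ends. The forecaster concluded that the barrier should exceed that of an ordinary proton transfer between molecules.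

B: And the look of the saddle point?

A: The forecaster reasoned that a high-lying product should pull the transition state toward itself. It expected the bond to carbon to be stretched already, and it expected H9 to sit closer to nitrogen than to carbon.

B: Now the calculation. Geometry to begin with?

A: The calculation starts from a C9-H9 distance of 1.10 Å at the reactant end of the path. At the saddle point it gives N6-H9 at 1.20 Å and C9-H9 at 1.37 Å at the transition state, with a single imaginary frequency of 1124i cm-1. The hydrogen finishes with an N6-H9 distance of 1.03 Å at the product end of the path.

B: How far have the bonds changed there?

A: A convention to settle beforehand: charges are IAO charges and bond orders are Wiberg bond orders in the IAO basis, at B3LYP-D3(BJ)/def2-SVP. The calculation gives an N6-H9 bond order of 0.51 at the transition state and a C9-H9 bond order of 0.41. By the same count, on average the two forming and breaking bonds stand at 59% of their change in bond order.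

B: Does charge build up on carbon?

A: The calculation gives a charge of -0.02 e on C9 at the reactant end of the path, and then a charge of -0.17 e on C9 at the transition state.

B: How high is the climb?

A: For the convention, energies are given in electronic energy at ωB97M-V/def2-TZVP//B3LYP-D3(BJ)/def2-SVP in the gas phase, unless something else is named, and a barrier is counted from the minimum at the reactant end of the path. The calculation gives a barrier of 75.0 kcal/mol in electronic energy above the minimum at the reactant end of the path at ωB97M-V/def2-TZVP//B3LYP-D3(BJ)/def2-SVP in the gas phase. For the whole step it gives a reaction energy of 45.1 kcal/mol in electronic energy between the minima at the two ends of the path at ωB97M-V/def2-TZVP//B3LYP-D3(BJ)/def2-SVP in the gas phase.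

B: Then the guesses, one at a time. The energy?

A: On the height, the blind forecast of 75.0 kcal/mol for the barrier in electronic energy above the minimum at the reactant end of the path at ωB97M-V/def2-TZVP//B3LYP-D3(BJ)/def2-SVP in the gas phase came out exactly right, which counts as a hit.

B: The forming bond?

A: For the nitrogen side, the blind forecast of 1.25 Å for N6-H9 at the transition state came out 0.05 Å too long, which counts as a hit.

B: The breaking bond?

A: For the carbon side, the forecast of 1.45 Å for C9-H9 came out 0.08 Å too long, which counts as a hit.

B: And the position along the path?

A: On that point, the blind forecast that the transition state would be late does not hold: this is a central transition state.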